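Which bonds have to be made and broken in `C[C:5](=[CH2:6])[C:3](C(=O)C(F)(F)F)=[N+:8]=[N-:4]>>C[C:5]1=[C:3](C(=O)C(F)(F)F)[N:8]=[N:4][CH2:6]1`, and what does the barrier of this step read in two kinds of calculation?

The step drawn here, read from left to right, is a 1,5-electrocyclisation of a vinyldiazo compound to a 3H-pyrazole.

The one bond to be made is C6-N4, between the methylene end C6 of the alkene and the terminal nitrogen N4 of the diazo group. No bond is broken outright: C6-C5 and C3-N8 drop to single bonds, and C5-C3 rises to a double bond. In the reactant, C3 carries the diazo group through N8, which bears the formal positive charge, and N4 bears the formal negative charge. C3 also carries a trifluoroacetyl group, bonded through its carbonyl carbon, and C5 carries a methyl group. The new bond closes a neutral five-membered ring of C3, N8, N4, C6 and C5, in which C6 is a methylene group between N4 and C5, and the ring double bonds are C5-C3 and N8-N4.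

Both barriers are electronic energies in the gas phase, counted from the reactant at its lowest located minimum, on geometries from B3LYP-D3(BJ)/def2-SVP. This step's barrier reads 30.2 kcal/mol at M06-2X/def2-TZVP and 26.7 kcal/mol at ωB97M-V/def2-TZVP, a move by -3.5 kcal/mol. In its class, 65 steps computed alike, the same change comes to -3.4 kcal/mol in the median and to between -3.8 kcal/mol and -3.0 kcal/mol in eight of ten: this step lies inside that span. Take the barrier at M06-2X/def2-TZVP of a next step computed alike and add the median of its class; the barrier at ωB97M-V/def2-TZVP should lie within 0.4 kcal/mol of that: it held in eight of ten or more of these steps. Left as it stands, this step's 30.2 kcal/mol at M06-2X/def2-TZVP lies 3.5 kcal/mol from its barrier at ωB97M-V/def2-TZVP; once the median is added the distance is 0.1 kcal/mol (the sum: 26.8 kcal/mol): within the allowance. This step is one of the 65 steps counted.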